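In the diene `CO/[CH:5]=[CH:8]/[CH:6]=[CH2:9]` a methoxy group sits on the terminal carbon C5, while the other terminus, C9, is an unsubstituted methylene end. In the partner `O=C1OC[CH:7]=[CH:4]1` the double bond C7-C4 lies inside a five-membered lactone ring; C4 is attached to the carbonyl carbon and C7 to the ring methylene group next to the ring oxygen. The bonds C9-C7 and C5-C4 form, giving `CO[C@H]1C=CC[C@@H]2COC(=O)[C@@H]21`. The reacting atoms form a ring of six atoms at the exo transition state.

The forecaster reasoned that the methoxy group should push electron density toward the diene and that the carbonyl group should pull density out of the ring double bond. It reasoned that this pairing of ends suits both partners, so the climb would be eased. Against this, the forecaster judged a disubstituted double bond within a ring to be a sluggish partner, and it expected the diene to give up the conjugation of its methoxy group. For the reaction energy, the forecaster argued that trading two pi bonds for two sigma bonds should release much energy, and it expected part of this to be given back through lost conjugation and through the fused bicyclic lactone.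

As the convention for what comes next, energies are given in electronic energy at ωB97M-V/def2-TZVP//B3LYP-D3(BJ)/def2-SVP in the gas phase, unless something else is named, and a barrier is counted from the separated molecules. The saddle point stands at an 18.9 kcal/mol barrier in electronic energy above the separated molecules at ωB97M-V/def2-TZVP//B3LYP-D3(BJ)/def2-SVP in the gas phase. The blind forecast of 21.0 kcal/mol for the barrier in electronic energy above the separated molecules at ωB97M-V/def2-TZVP//B3LYP-D3(BJ)/def2-SVP in the gas phase was 2.1 kcal/mol too high. On the energy of the product side: the blind forecast of -36.0 kcal/mol for the reaction energy in electronic energy between the separate, relaxed molecules of the two sides at ωB97M-V/def2-TZVP//B3LYP-D3(BJ)/def2-SVP in the gas phase was 2.8 kcal/mol too high.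

The same saddle point carries other numbers once the kind of energy changes. With the vibrational ground level included, going from electronic energy to electronic energy with zero-point energy at B3LYP-D3(BJ)/def2-SVP in the gas phase raises the barrier, counted from the separated molecules, by 1.6 kcal/mol. One kind onward, going from electronic energy to enthalpy at B3LYP-D3(BJ)/def2-SVP in the gas phase moves the barrier, counted from the separated molecules, by 1.0 kcal/mol, which counts as about the same. The free energy of activation is the difference in free energy between the transition state and the starting molecules, and it is the quantity that enters the rate constant. In the harmonic treatment, going from electronic energy to free energy (harmonic, 1 atm) at B3LYP-D3(BJ)/def2-SVP in the gas phase raises the barrier, counted from the separated molecules, by 14.8 kcal/mol. With the low modes treated after Grimme and the standard state changed, the calculation arrives at a 32.3 kcal/mol barrier in free energy (low modes after Grimme, 1 M) above the separated molecules at ωB97M-V/def2-TZVP//B3LYP-D3(BJ)/def2-SVP in the gas phase.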